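`N[CH:3]([CH:5]=[CH2:6])[CH2:9][NH2:4]`

Take the drawing and read what sits on the reacting atoms: C3 carries an amino group and a vinyl group made of C5 and C6, and its neighbour C9 is a methylene group carrying the amino group of N4: `N[CH:3]([CH:5]=[CH2:6])[CH2:9][NH2:4]>>[NH:4]=[CH2:9].N/[CH:3]=[CH:5]\[CH3:6]`. In this step a carbon-hydrogen bond forms, a carbon-carbon bond breaks, a hydrogen-nitrogen bond breaks, a carbon-carbon single bond becomes a double bond, a carbon-nitrogen single bond becomes a double bond and a carbon-carbon double bond becomes a single bond; the steps of its class, steps that start from one molecule, taken from two public data sets and computed anew, all share this pattern of bonds between the same elements. For the class it counts which bonds change and which of them share an atom, nothing else in the molecule; no member has more than 10 non-hydrogen atoms.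

What is the starting molecule? It is an open chain of four carbons with a terminal double bond and an amino group on each of two neighbouring carbons, and C6 is the methylene end of that double bond. Where does H4 sit? It is one of the two hydrogens on N4. Where does it go? The H4-N4 bond breaks and the C6-H4 bond forms. What happens to the chain? C3-C9, the bond between the two carbons that bear nitrogen, breaks. C9-N4 rises to a double bond, C3-C5 rises to a double bond, and C5-C6 drops to a single bond. At the saddle point the reacting atoms form a ring of six atoms. What do you get? You get two molecules: methanimine, where N4 now bears one hydrogen and C9 two, and an enamine, where C6 is a methyl group on C5, drawn cis to the amino group on C3.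

Electronic energies in the gas phase, barriers from the minimum at the reactant end of the path; both levels on geometries from B3LYP-D3(BJ)/def2-SVP. From M06-2X/def2-TZVP to ωB97M-V/def2-TZVP this step's barrier goes from 51.3 kcal/mol to 53.1 kcal/mol: by +1.8 kcal/mol. The 62 steps of its class computed alike show +1.4 kcal/mol in the median for that change, eight of ten between -0.2 kcal/mol and +2.1 kcal/mol: this step lies inside that span. A median move of +1.4 kcal/mol is less than the scatter around it: the allowance counts for more than the median; for a next step of this class computed alike, add the class's median to its barrier at M06-2X/def2-TZVP and allow 1.6 kcal/mol either way for the barrier at ωB97M-V/def2-TZVP: of the steps counted, eight of ten or more bear that out. If nothing is added, this step's barrier at M06-2X/def2-TZVP is 1.8 kcal/mol off the one at ωB97M-V/def2-TZVP; adding the median gives 52.7 kcal/mol and leaves 0.4 kcal/mol: within the allowance. This step is itself among the 62 steps counted.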